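In `CC(C)C[C:5]1=[CH:4][CH2:6][C:10](C)=[CH:9][CH2:7]1>>CC(C)C[c:5]1[cH:7][cH:9][c:10](C)[cH:6][cH:4]1.[H][H]`, the reacting carbons are the ring atoms C6 and C7, and their neighbours can be read off the drawing: C6 is bonded to C10, which carries a methyl group, and to C4, which carries one hydrogen; C7 is bonded to C5, which carries an isobutyl group, and to C9, which carries one hydrogen. As drawn, from left to right, this step is a loss of dihydrogen from a cyclohexa-1,4-diene to an arene. The reactant `C[C:10]1=[CH:9][CH2:7][C:5](CC(C)C)=[CH:4][CH2:6]1` is a six-membered ring with double bonds C4-C5 and C9-C10, and each of C6 and C7 bears two hydrogens, among them H6 on C6 and H7 on C7. The product side holds two molecules: `C[c:10]1[cH:9][cH:7][c:5](CC(C)C)[cH:4][cH:6]1`, a benzene ring with its methyl and isobutyl groups in para positions, and dihydrogen, `[H][H]`. The new bond is H7-H6, joining two hydrogens drawn on different carbons of the reactant. The bonds that are gone are H7-C7 and C6-H6, and each of C6 and C7 carries a single hydrogen in the product. C6-C4, C6-C10, C5-C7 and C7-C9 are drawn single in the reactant, C4-C5 and C9-C10 double, and in the product each of these is a bond of the arene ring.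
Each reaction energy is taken between the separate, relaxed molecules of the two sides; the comparison is of electronic energies in the gas phase; both levels are run on one set of geometries, from B3LYP-D3(BJ)/def2-SVP. The reaction energy of this step is 0.0 kcal/mol at B3LYP-D3(BJ)/def2-SVP, 2.7 kcal/mol at ωB97M-V/def2-TZVP: the reaction energy shifts by +2.7 kcal/mol. In this class, with 117 steps counted, the shift has its median at +2.7 kcal/mol; +2.3 kcal/mol to +3.5 kcal/mol holds eight of ten; this step is among those counted and lies inside that span. On a further step of the class, add 2.7 kcal/mol to its reaction energy at B3LYP-D3(BJ)/def2-SVP to estimate the one at ωB97M-V/def2-TZVP, give or take 0.8 kcal/mol, as far as that span reaches from the median; the margin is on the shift between the two levels alone, not on how accurate either level is. Worked on this step, 0.0 kcal/mol plus 2.7 kcal/mol makes 2.7 kcal/mol: the value at ωB97M-V/def2-TZVP, to the tenth.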